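The bonds to be made, read off `[cH:10]1[cH:7][n:9][n:8][cH:11][n:4]1.COC(=O)[C:5](SC)=[CH2:3]>>COC(=O)[C@@:5]1(SC)[C@@H:11]2[N:8]=[N:9][C@@H:7]([CH:10]=[N:4]2)[CH2:3]1`, are C7-C3 and C11-C5. The step drawn here, read from left to right, is a Diels-Alder reaction of an azine with an alkene.

Which atoms does each molecule bring? The azine `[cH:10]1[cH:7][n:9][n:8][cH:11][n:4]1` is a six-membered ring running N9, N8, C11, N4, C10, C7 and back to N9, with one hydrogen on each of its three carbons. The alkene `[CH2:3]=[C:5](SC)C(=O)OC` has a methylene end, C3, and a second carbon, C5, that carries a methylthio group and a methyl ester group.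

What is the product? `COC(=O)[C@:5]1(SC)[CH2:3][C@@H:7]2[CH:10]=[N:4][C@H:11]1[N:8]=[N:9]2` is a bicycle with C7 and C11 as its bridgeheads, joined by three bridges of two atoms each: C3-C5, N9-N8 and C10-N4.

What sits at the reacting atoms there? C5 bears the methylthio group and the methyl ester group, and is bonded to C3 and C11. C3 is a methylene between C5 and C7. C7 has one hydrogen and is bonded to N9 and C10; C11 has one hydrogen and is bonded to N8 and N4.

Which bonds are gone? As drawn, none breaks. C3-C5, C7-N9, N8-C11, C10-C7 and C11-N4 each drop to a single bond. N9-N8 rises to a double bond, and C10-N4 rises to a double bond.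

All energies are electronic energies in the gas phase; the geometries come from B3LYP-D3(BJ)/def2-SVP and stay the same at both levels; reaction energies are differences between the separate, relaxed molecules of the two sides. This step's reaction energy reads -12.9 kcal/mol at B3LYP-D3(BJ)/def2-SVP and -6.1 kcal/mol at B3LYP-D3(BJ)/def2-TZVP, a shift of +6.8 kcal/mol. In this class, with 586 steps counted, the same change of level shifts the reaction energy by +6.0 kcal/mol in the median, by +5.1 kcal/mol to +7.5 kcal/mol in eight of ten; this step is among those counted and lies inside that span. On a further step of the class, the estimate of the reaction energy at B3LYP-D3(BJ)/def2-TZVP is the value at B3LYP-D3(BJ)/def2-SVP plus 6.0 kcal/mol; the margin is 1.5 kcal/mol, that span's farthest reach from its median; the margin tells how well the one level can stand in for the other in this class, not how accurate either is. Applied to this step, the rule turns -12.9 kcal/mol into -6.9 kcal/mol (plus 6.0 kcal/mol); the calculation at B3LYP-D3(BJ)/def2-TZVP has -6.1 kcal/mol; the difference, 0.8 kcal/mol, is inside the margin. For steps of this kind the more reliable ωB97M-V/def2-TZVP puts the reaction energy about 10 kcal/mol lower than B3LYP-D3(BJ)/def2-TZVP does, which would make it about -16 kcal/mol for this step.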